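Let's begin at the reactant end of the path, with the structures in front of you and every bond still as drawn. Here is the step: `c1cc([C:4]#[N+:5][CH-:7][C:9]2=[C:8]([CH3:2])CCC2)co1>>c1cc(/[CH:4]=[N:5]/[CH:7]=[C:9]2/CCC[C:8]2=[CH2:2])co1`. As drawn, from left to right, this step is a [1,6] shift of hydrogen from a methyl group, cis to the dipole on the far carbon of the vinyl group, to the nitrile carbon of a C-vinyl nitrile ylide, giving a 2-azatriene.

Go through the left side with me, atom by atom. A furan ring carries C4, and C4 is joined to N5 by a triple bond. N5 bears the formal positive charge. It is bonded to C7, a carbon with one hydrogen and the formal negative charge. C7 is bonded to C9. The molecule also holds a five-membered carbon ring. C9 and C8 are two of its members, with a double bond between them. C8 carries C2, a methyl carbon, and H2 is one of the three hydrogens on C2.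

Now the right side. The former H2 stands on C4, which is double-bonded to N5, and the formal charges are gone. C2 is a methylene end on C8, and C7 is joined to C9 by a double bond.

So you can name what must change. H2-C2 breaks and H2-C4 forms. In the same step, C2-C8 rises to a double bond, C8-C9 drops to a single bond and C9-C7 rises to a double bond.

Two conventions for what comes next. Here the level is B3LYP-D3(BJ)/def2-SVP in the gas phase, energies are told in electronic energy and a barrier is measured from the minimum at the reactant end of the path, save where something else is named. The bond orders are of Wiberg's kind, in the IAO basis.

Now walk the path with me. Along the path the bonds change in one stage. Keep your eye on H2-C2 and H2-C4. 50% of the way along the stretch of the path in which the bonds change, the electronic energy at B3LYP-D3(BJ)/def2-SVP in the gas phase lies 9.8 kcal/mol above the minimum at the reactant end of the path; H2-C4 measures 1.73 Å (bond order 0.15), H2-C2 measures 1.14 Å (0.79).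

Where does the transition state lie? The transition state is reached at 66% of the stretch of the path in which the bonds change. And how far have the two bonds on H2 changed at that point? At the transition state the two forming and breaking bonds stand, on average, at 46% of their change in bond order; under 40% counts as early and over 60% as late, so it is central; the per cent of the stretch measures something else, the place on the way. How high does the path climb there? The calculation gives a 13.4 kcal/mol barrier at B3LYP-D3(BJ)/def2-SVP in the gas phase, in electronic energy, above the minimum at the reactant end of the path. Beside it stands a 16.8 kcal/mol barrier at ωB97M-V/def2-TZVP//B3LYP-D3(BJ)/def2-SVP in the gas phase, in electronic energy, above the minimum at the reactant end of the path.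

Go on now to the other side of the transition state, and look again at H2-C4 and H2-C2. 99% of the way along the stretch of the path in which the bonds change, the electronic energy at B3LYP-D3(BJ)/def2-SVP in the gas phase lies 1.0 kcal/mol below the minimum at the reactant end of the path; H2-C4 measures 1.10 Å (bond order 0.87), H2-C2 measures 2.01 Å (0.05). The path goes on beyond the point at 99% of that stretch: the energy there is still 15.9 kcal/mol above the minimum at the product end of the path. The calculation finds a -16.9 kcal/mol reaction energy at B3LYP-D3(BJ)/def2-SVP in the gas phase, in electronic energy, between the minima at the two ends of the path.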